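We begin at the board with the groups around the reacting atoms in `FC(F)(F)[C:6]#[N+:8][N-:1]c1ccccc1.COC[C:5]#[N:2]>>COC[c:5]1[n:1](-c2ccccc2)[n:8][c:6](C(F)(F)F)[n:2]1`. On the left, C6 carries a trifluoromethyl group and N1 carries a phenyl ring, while N8 stands between them and carries no group of its own. In the other molecule, C5 carries a methoxymethyl group and N2 is the bare end of the cyano group. Partner A is `FC(F)(F)[C:6]#[N+:8][N-:1]c1ccccc1`, which bears N1, C6 and N8, and partner B is `COC[C:5]#[N:2]`, which bears N2 and C5.

The step drawn here, read from left to right, is a 1,3-dipolar cycloaddition of a nitrile imine to a cyano group.

Now let us mark up the bonds. The new bonds are C6-N2 and N1-C5, and no bond breaks as drawn. The product contains a ring of five atoms: C5, N1, N8, C6 and N2. C6-N8 and N2-C5, both drawn triple on the left, end up as bonds of that ring. To put numbers on these bonds, we note that the bond orders are of Wiberg's kind, in the IAO basis and the charges are IAO charges, at B3LYP-D3(BJ)/def2-SVP.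

That leaves us with several open questions. How long are the two new bonds at the saddle point, and how far has each one come? Where does that point lie between the two ends of the path? Which partner gives electrons?

We start with the geometry. The optimised structure has lengths of 2.04 Å for C6-N2 and 2.47 Å for N1-C5 at the transition state. In terms of bonding, C6-N2 stands at 22% of its change in bond order, and N1-C5 stands at 11% of its change in bond order. On average the two forming bonds stand at 17% of their change in bond order. What about the two bonds drawn triple? Here we read a bond order of 1.98 for C6-N8 and a bond order of 2.67 for N2-C5.

Next, we place that structure on the path. The transition state is early. The path has a single stage, and along the path C6-N2 changes before N1-C5.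

Let us turn to the flow of electrons. Partner B has given up 0.05 e of charge at the transition state, and partner A has taken up 0.05 e of charge at the transition state. Among the frontier orbitals of the separate partners, the gap from the HOMO of partner A to the LUMO of partner B at B3LYP-D3(BJ)/def2-SVP, 6.6 eV, is larger than the gap from the HOMO of partner B to the LUMO of partner A at B3LYP-D3(BJ)/def2-SVP, 5.9 eV.

How high is the climb to the saddle point? For the energies, the level is ωB97M-V/def2-TZVP//B3LYP-D3(BJ)/def2-SVP in the gas phase, the energies are given in enthalpy and a barrier is counted from the complex of the two partners, unless something else is named. The calculation gives a barrier of 9.7 kcal/mol at ωB97M-V/def2-TZVP//B3LYP-D3(BJ)/def2-SVP in the gas phase, in enthalpy, above the complex of the two partners.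

Finally, where does the step end? The closed ring has C6-N2 measuring 1.36 Å at the product end of the path and N1-C5 measuring 1.37 Å. The full path comes to a -79.0 kcal/mol reaction energy at ωB97M-V/def2-TZVP//B3LYP-D3(BJ)/def2-SVP in the gas phase, in enthalpy, between the minima at the two ends of the path.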